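`C[C:3]([CH3:2])=[CH:9]/[CH:7]=[N:6]/C1CC1>>C[C:3](=[CH2:2])/[CH:9]=[CH:7]\[NH:6]C1CC1`

`C[C:3]([CH3:2])=[CH:9]/[CH:7]=[N:6]/c1ccc(Br)cc1>>C[C:3](=[CH2:2])/[CH:9]=[CH:7]\[NH:6]c1ccc(Br)cc1`

As drawn, from left to right, either reaction is a [1,5] sigmatropic shift of hydrogen from a methyl group, cis to the imine carbon and facing the lone pair of nitrogen, to the nitrogen of a 1-azadiene, giving a dienamine.

What stays the same in both reactions is the chain of five atoms that does the work: C2, C3, C9, C7 and N6. N6 is double-bonded to C7, C7 is joined to C9, and C9 is double-bonded to C3. C3 carries two methyl groups, and C2 is the carbon of one of them, with H2 among its three hydrogens. In both the cyclopropyl member and the 4-bromophenyl member, the H2-C2 bond breaks and the H2-N6 bond forms. The drawn bonds of the chain change with it: C2-C3 rises to a double bond, C3-C9 drops to a single bond, C9-C7 rises to a double bond and C7-N6 drops to a single bond. The one group that changes is the substituent on N6, the atom that gains H2. It sits directly on a reacting atom. In the cyclopropyl member it is a three-membered carbon ring, bonded to N6 through one ring carbon. In the 4-bromophenyl member it is a benzene ring bonded to N6 through one ring carbon, with bromine on the ring carbon opposite. Each product keeps its group on N6 and has an N-H bond there; C2 is a terminal methylene carbon on C3, and N6 and C3 stand cis across the C9-C7 double bond.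

A gap is called only where it is larger than 1.0 kcal/mol; for either member a barrier is the height above the reactant at its lowest located minimum; electronic energy and the level B3LYP-D3(BJ)/def2-SVP apply to every barrier here; both media use one set of geometries, optimised in the gas phase. The cyclopropyl member's barrier stands at 28.6 kcal/mol and the 4-bromophenyl member's at 25.3 kcal/mol in the gas phase; the 4-bromophenyl member's is the lower by 3.3 kcal/mol. In a conductor-like polarizable continuum model of acetonitrile, the cyclopropyl member has a barrier of 30.0 kcal/mol and the 4-bromophenyl member one of 25.6 kcal/mol; the gap is 4.4 kcal/mol, and the lower barrier is the 4-bromophenyl member's. Going from the gas phase to the conductor-like model of acetonitrile, the barrier of the cyclopropyl member moves by +1.4 kcal/mol, that of the 4-bromophenyl member by +0.3 kcal/mol; the gap, the 4-bromophenyl member's barrier less the cyclopropyl member's, goes from -3.3 kcal/mol to -4.4 kcal/mol: a move of 1.1 kcal/mol. For the 163 pairs counted in this class, which 135 reactions make up, a gap moves by 0.4 kcal/mol in the median where a barrier moves by 0.5 kcal/mol (sizes alone), and by 1.0 kcal/mol or less in eight pairs of ten; of the 91 pairs with a called gap in the gas phase the order is the same in the conductor-like model of acetonitrile for 85, the other way round for none and too close to call for 6; the class's count takes in this pair too. Turning to a further pair of the class, the gap in the conductor-like model of acetonitrile is estimated as the gap in the gas phase, plus or minus 1.0 kcal/mol in eight cases of ten; a single barrier moves further, though by less than twice as much: 0.5 kcal/mol in the median against 0.4 kcal/mol; how true the continuum model is lies outside these numbers. The gap of this pair moves by 1.1 kcal/mol, which lies beyond the 1.0 kcal/mol that covers eight cases of ten; the order of the two holds, with the 4-bromophenyl member the lower in the gas phase as in the conductor-like model of acetonitrile.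

How often such an estimate holds was counted on some computed cases of the class; for further cases it may hold less often.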